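`O=C(c1ccc([C:4]#[N+:2][S-:3])cc1)C(F)(F)F.C[CH:7]=[CH2:5]`

The bonds to be made are C4-C7 and S3-C5, and the bonds to be reduced in order are C4-N2 and C7-C5, as the labels of the reaction show: `O=C(c1ccc([C:4]#[N+:2][S-:3])cc1)C(F)(F)F.C[CH:7]=[CH2:5]>>C[C@H:7]1[C:4](c2ccc(C(=O)C(F)(F)F)cc2)=[N:2][S:3][CH2:5]1`. The step drawn here, read from left to right, is a 1,3-dipolar cycloaddition of a nitrile sulfide to an alkene.

The nitrile sulfide `O=C(c1ccc([C:4]#[N+:2][S-:3])cc1)C(F)(F)F` is drawn as a chain of three atoms, C4, N2 and S3, with a triple bond between C4 and N2 and a single bond between N2 and S3. It carries a formal positive charge on N2 and a formal negative charge on S3. C4 bears a benzene ring as its one substituent. That ring is substituted para to C4 by a ketone group, whose carbonyl carbon also bears a trifluoromethyl group. N2 bears nothing beyond its two neighbours in the chain, and S3 is the terminal atom of the chain, with no substituent. The alkene `[CH2:5]=[CH:7]C` is propene, with its double bond between C7 and C5. C7 bears a methyl group and one hydrogen, and C5 is a methylene end with two hydrogens.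

Read across the arrow, C4-C7 forms, joining the aryl-bearing carbon to the methyl-bearing carbon. S3-C5 forms, joining the terminal sulfur to the methylene end. C7-C5 drops to a single bond, and C4-N2 drops to a double bond. The bond between nitrogen and sulfur is drawn single on both sides, and the ketone group and the trifluoromethyl group stand unchanged on the benzene ring. The product `C[C@@H:7]1[CH2:5][S:3][N:2]=[C:4]1c1ccc(C(=O)C(F)(F)F)cc1` carries no formal charges and holds a five-membered ring of three carbons, one nitrogen and one sulfur. Going round that ring from C4, the atoms run N2, S3, C5, C7 and back to C4. In the product, C4 bears the aryl group and C7 bears the methyl group, so these two groups stand on neighbouring ring atoms. C7 is a stereocentre, drawn with one configuration, and C5 is a ring methylene between S3 and C7.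

Energies are electronic, at B3LYP-D3(BJ)/def2-SVP in the gas phase, counted from the complex of the two partners; how far a bond has come means the share made of its change in Wiberg bond order between the path's two ends. This step's barrier is 12.7 kcal/mol and its reaction energy -38.2 kcal/mol. The saddle point has C4-C7 at 2.28 Å (bond order 0.27) and S3-C5 at 2.73 Å (bond order 0.26). There the two forming bonds have come 27% of their way on the mean; in its class, 410 steps computed alike, the median is 27% and eight of ten lie between 22% and 32%: this step lies inside that span. Halved at the median of their reaction energies, -33.6 kcal/mol, these steps show a median of 26% at the saddle points of the more downhill half and of 29% in the other half: in this class the bonds have come less far at the saddle points of the more downhill steps; this step is of the more downhill half. Three classes, computed alike and ordered by their median reaction energies, each with that median and, behind it, the median of how far the bonds have come at its saddle points: this step's own class, 410 steps: -33.6 kcal/mol, 27%; 66 steps of the kind a transfer of two hydrogens from formic acid to a carbonyl group, drawn as one step: -17.7 kcal/mol, 42%; 46 steps of the kind a 1,3-shift of a silyl group from nitrogen to oxygen: +9.2 kcal/mol, 51%. In this step's class the bonds have come within 5 points of the class's median in eight of ten or more of the steps: so much to allow for on a next step of the class; less far the more downhill that next step is. On the same geometries the more reliable ωB97M-V/def2-TZVP gives this step a reaction energy of -48.5 kcal/mol. At ωB97M-V/def2-TZVP the median reaction energy for this step's class would be about -44 kcal/mol in place of -33.6 kcal/mol.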